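What can be said before any energy is named? The ring of `CCOC(=O)c1ccc(-[c:2]2[n:7][s:6][c:3](=O)[o:1]2)cc1` has five atoms: C2, N7, S6, C3 and O1. C2 carries a benzene ring, and that benzene ring holds an ethyl ester group para to the point of attachment. C3 carries the exocyclic carbonyl oxygen and stands between S6 and O1. N7 stands between C2 and S6.

What has to happen? The reaction as drawn is `CCOC(=O)c1ccc(-[c:2]2[n:7][s:6][c:3](=O)[o:1]2)cc1>>CCOC(=O)c1ccc([C:2]#[N+:7][S-:6])cc1.O=[C:3]=[O:1]`. Two bonds break, C2-O1 and S6-C3, and the ring opens. C3, O1 and the carbonyl oxygen leave as carbon dioxide, `O=[C:3]=[O:1]`, and C3-O1 rises to a double bond. The other product, `CCOC(=O)c1ccc([C:2]#[N+:7][S-:6])cc1`, is drawn with a triple bond between C2 and N7, a positive charge on N7 and a negative charge on S6. The ester group plays no part in the bonds that change.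

The drawings leave two things open. How high is the saddle point of this ring opening? And how far does that number differ from level to level? The saddle point and the minima on both sides were optimised at B3LYP-D3(BJ)/def2-SVP, and every other level here is a single point on those geometries. Energies are given in electronic energy at B3LYP-D3(BJ)/def2-SVP in the gas phase, unless something else is named, and a barrier is counted from the reactant at its lowest located minimum.

Start with the level of the geometries: the calculation finds a barrier of 34.2 kcal/mol in electronic energy above the reactant at its lowest located minimum at B3LYP-D3(BJ)/def2-SVP in the gas phase. What stands in its place at the other levels, taken one functional after another? The first single point yields a barrier of 34.9 kcal/mol in electronic energy above the reactant at its lowest located minimum at B3LYP/6-31G(d)//B3LYP-D3(BJ)/def2-SVP in the gas phase. Next comes a barrier of 41.9 kcal/mol in electronic energy above the reactant at its lowest located minimum at M06-2X/6-31G(d)//B3LYP-D3(BJ)/def2-SVP in the gas phase. The third single point brings a barrier of 40.4 kcal/mol in electronic energy above the reactant at its lowest located minimum at PBE0-D3(BJ)/def2-SVP//B3LYP-D3(BJ)/def2-SVP in the gas phase. The last of them arrives at a barrier of 41.4 kcal/mol in electronic energy above the reactant at its lowest located minimum at PBE0-D3(BJ)/def2-TZVP//B3LYP-D3(BJ)/def2-SVP in the gas phase.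

What of the balance between the two sides? The same question goes to the separated products and the reactant, in the same order. The optimised minima give a 14.3 kcal/mol reaction energy in electronic energy between the separate, relaxed molecules of the two sides at B3LYP-D3(BJ)/def2-SVP in the gas phase. The first single point yields a 10.1 kcal/mol reaction energy in electronic energy between the separate, relaxed molecules of the two sides at B3LYP/6-31G(d)//B3LYP-D3(BJ)/def2-SVP in the gas phase. Next stands a 20.0 kcal/mol reaction energy in electronic energy between the separate, relaxed molecules of the two sides at M06-2X/6-31G(d)//B3LYP-D3(BJ)/def2-SVP in the gas phase. The third brings a 21.3 kcal/mol reaction energy in electronic energy between the separate, relaxed molecules of the two sides at PBE0-D3(BJ)/def2-SVP//B3LYP-D3(BJ)/def2-SVP in the gas phase. The last stands at a 20.9 kcal/mol reaction energy in electronic energy between the separate, relaxed molecules of the two sides at PBE0-D3(BJ)/def2-TZVP//B3LYP-D3(BJ)/def2-SVP in the gas phase.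

Back to the barrier, then: what separates each single point from the level of the geometries, in kcal/mol and in direction? Set against B3LYP-D3(BJ)/def2-SVP, B3LYP/6-31G(d)//B3LYP-D3(BJ)/def2-SVP moves the barrier, counted from the reactant at its lowest located minimum, by 0.7 kcal/mol, which counts as about the same, both in electronic energy in the gas phase. For the second single point, set against B3LYP-D3(BJ)/def2-SVP, M06-2X/6-31G(d)//B3LYP-D3(BJ)/def2-SVP raises the barrier, counted from the reactant at its lowest located minimum, by 7.7 kcal/mol, both in electronic energy in the gas phase. For the third, set against B3LYP-D3(BJ)/def2-SVP, PBE0-D3(BJ)/def2-SVP//B3LYP-D3(BJ)/def2-SVP raises the barrier, counted from the reactant at its lowest located minimum, by 6.2 kcal/mol, both in electronic energy in the gas phase. And for the fourth, set against B3LYP-D3(BJ)/def2-SVP, PBE0-D3(BJ)/def2-TZVP//B3LYP-D3(BJ)/def2-SVP raises the barrier, counted from the reactant at its lowest located minimum, by 7.2 kcal/mol, both in electronic energy in the gas phase.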